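`[H]/[N:2]=[C:5](\C)C=C.C[NH:8][CH3:1]`

Take N8-C5, C1-N2 and C1-N8 in `[H]/[N:2]=[C:5](\C)C=C.C[NH:8][CH3:1]>>C=C[C:5](C)([NH:2][CH3:1])[NH:8]C`: which of these bonds have to be made, and which broken? By its class are meant the steps of two public data sets, computed anew, that share its pattern of bonds formed, broken and changed in order between the same elements.

What are the two molecules? The one on the left is an imine: N2 carries a hydrogen and is double-bonded to C5, and C5 carries a methyl group and a vinyl group. The other is dimethylamine: N8 carries a hydrogen and two methyl groups, and the carbon of one of these is C1. Neither molecule has a formal charge as drawn.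

Which bonds change, then? N8-C5 forms, and this joins the amine nitrogen to the imine carbon. C1-N8 breaks, which takes the methyl group on C1 away from N8. C1-N2 forms, and that methyl group now stands on the imine nitrogen. C5-N2 drops to a single bond, and the two atoms stay joined.

What takes no part? The hydrogens on N2 and N8 stay where they are drawn. The methyl and vinyl groups keep their bonds to C5, the double bond of the vinyl group is drawn on both sides, and the second methyl group stays on N8.

What shape do the reacting atoms take at the saddle point? C1, N2, C5 and N8 form a ring of four atoms there.

What is new in the product? C5 now bears both N2 and N8 beside its methyl and vinyl groups, and N2 bears the methyl group on C1.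

Both barriers are electronic energies in the gas phase, counted from the separated molecules, on geometries from B3LYP-D3(BJ)/def2-SVP.

Between B3LYP/def2-SVP and B3LYP-D3(BJ)/def2-SVP this step's barrier moves by -7.8 kcal/mol: from 81.5 kcal/mol to 73.7 kcal/mol. Over 106 steps of the class, computed alike, that change has a median of -6.7 kcal/mol; its middle eight tenths run from -8.1 kcal/mol to -5.1 kcal/mol: this step lies inside that span. In eight of ten or more of these steps the class's median, added to the barrier at B3LYP/def2-SVP, gave the barrier at B3LYP-D3(BJ)/def2-SVP to within 1.6 kcal/mol: on a next step of the class computed alike allow for that much. For this step the sum is 74.8 kcal/mol and the barrier at B3LYP-D3(BJ)/def2-SVP 73.7 kcal/mol: 1.1 kcal/mol apart, within the allowance; with nothing added the two barriers lie 7.8 kcal/mol apart; this step is one of the 106 steps counted.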